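`C[N:2]1N[C:6](=O)[CH2:3][C@@H:5]1C`

I start with the ring in which the bonds change. At the saddle point the reacting atoms N2, C6, C3 and C5 form a ring of four atoms. I read the rest off the drawn structures.

The reactant is `C[N:2]1N[C:6](=O)[CH2:3][C@@H:5]1C`. It is a five-membered ring. N2 carries a methyl group and is bonded to C5. C5 carries a methyl group too and is bonded to the methylene carbon C3. C3 is bonded to the carbonyl carbon C6. An unlabelled nitrogen with one hydrogen links C6 back to N2.

Now the products. One is propene, `C[CH:5]=[CH2:3]`. The other is `C[N:2]1N[C:6]1=O`, a three-membered ring made of N2, the unlabelled nitrogen and C6.

Which bonds must change? C3-C6 breaks. C5-N2 breaks. That frees C5 and C3 as a two-carbon unit, and C5-C3 rises to a double bond. N2-C6 forms, and this new bond closes the small ring. The bond between the two nitrogens stays. The carbonyl group stays. I commit to that: two bonds break, one bond forms, one bond changes its order, in the same step.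

Next I need energies. How high is the barrier? How much does the number depend on the level that I ask? Before any number I fix my convention: the level is B3LYP-D3(BJ)/def2-SVP in the gas phase and the energies are given in electronic energy, unless something else is named; a barrier is counted from the minimum at the reactant end of the path.

I take the geometry's own level as the start. The computed result is a barrier of 92.7 kcal/mol in electronic energy above the minimum at the reactant end of the path at B3LYP-D3(BJ)/def2-SVP in the gas phase. For the whole step I note a 54.1 kcal/mol reaction energy in electronic energy between the minima at the two ends of the path at B3LYP-D3(BJ)/def2-SVP in the gas phase.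

Now the neighbour by name, as a single point on the same optimised structures. It yields a barrier of 92.0 kcal/mol in electronic energy above the minimum at the reactant end of the path at B3LYP/def2-SVP//B3LYP-D3(BJ)/def2-SVP in the gas phase. I set that against the start: going from B3LYP-D3(BJ)/def2-SVP to B3LYP/def2-SVP//B3LYP-D3(BJ)/def2-SVP, in electronic energy in the gas phase, moves the barrier, counted from the minimum at the reactant end of the path, by 0.7 kcal/mol, which counts as about the same. The end points of the path give a 51.2 kcal/mol reaction energy in electronic energy between the minima at the two ends of the path at B3LYP/def2-SVP//B3LYP-D3(BJ)/def2-SVP in the gas phase.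

Then the remaining level, again as a single point. Here I get a barrier of 94.9 kcal/mol in electronic energy above the minimum at the reactant end of the path at M06-2X/def2-TZVP//B3LYP-D3(BJ)/def2-SVP in the gas phase. For the two ends of the path it gives a 52.5 kcal/mol reaction energy in electronic energy between the minima at the two ends of the path at M06-2X/def2-TZVP//B3LYP-D3(BJ)/def2-SVP in the gas phase. What is the shift against the start? In the calculation, going from B3LYP-D3(BJ)/def2-SVP to M06-2X/def2-TZVP//B3LYP-D3(BJ)/def2-SVP, in electronic energy in the gas phase, raises the barrier, counted from the minimum at the reactant end of the path, by 2.2 kcal/mol.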